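Let's start with the groups at the reacting atoms, and you can read them straight off the drawing: `C[C:7]1=[C:3](c2cc(F)cc(F)c2)[O:5][C:6](=[O:9])[C:8]1=[O:2]>>C[C:7]([C:3](c1cc(F)cc(F)c1)=[O:5])=[C:8]=[O:2].[C-:6]#[O+:9]`. The step drawn here, read from left to right, is a loss of carbon monoxide from a furan-2,3-dione to an alpha-oxoketene. What stands on the left? One molecule, a five-membered ring with a single ring oxygen and two carbonyl groups on adjacent ring atoms. C6 is the carbonyl carbon bonded to the ring oxygen O5, and O9 is its carbonyl oxygen. Its other ring bond goes to C8, the second carbonyl carbon, which carries O2. Next to these lies the ring double bond C7-C3. A methyl group sits on C7, and a phenyl ring bearing two fluorine atoms sits on C3. And on the right? Two molecules. One is carbon monoxide, made of C6 and O9 alone, with C6-O9 drawn as a triple bond, a formal negative charge on C6 and a formal positive charge on O9. The other is the open-chain alpha-oxoketene, which holds all the remaining atoms. Which bonds are gone? O5-C6 breaks and C6-C8 breaks, and the ring opens. Which bonds are new? No two atoms that stand apart on the left are joined on the right, but some bonds are drawn differently. O5-C3 rises to a double bond, giving a ketone carbon at C3. C7-C3 drops to a single bond. C8-C7 rises to a double bond, and C8 has double bonds on both sides, to C7 and to O2. Each reaction energy is the difference between the separate, relaxed molecules of the two sides: what the product side has, less what the reactant side has; geometries, harmonic frequencies and energies are all computed at B3LYP-D3(BJ)/def2-SVP in the gas phase; in this class one molecule becomes two; 298.15 K, every species an ideal gas at 1 atm. This step has an electronic reaction energy of 24.5 kcal/mol; in free energy it stands at 8.7 kcal/mol: a correction of -15.8 kcal/mol. -13.1 kcal/mol is the entropy term by itself: splitting one molecule into two trades vibration for translation and rotation; beside the entropy term stands -2.7 kcal/mol of zero-point energy and thermal enthalpy. Over 8,144 computed steps of every class in which one molecule becomes two (up to 24 non-hydrogen atoms), the corrections centre on a median of -15.1 kcal/mol, with four in five between -17.1 kcal/mol and -13.3 kcal/mol; where no class is known, take 15.1 kcal/mol off the electronic reaction energy and keep a margin of 2.0 kcal/mol. The margin is too narrow for some kinds of splitting, though, which take off about 18 kcal/mol. In this class by itself 350 steps are counted: a median correction of -15.7 kcal/mol, with four in five from -16.2 kcal/mol to -14.9 kcal/mol; this step's own correction lies inside that range. Knowing the class sharpens the estimate: take 15.7 kcal/mol off the electronic reaction energy of a further step to reach the one in free energy, margin 0.8 kcal/mol (how far that range reaches from its median); both margins are on the correction between the two kinds of energy, neither on the level's own error. For this step the coarser estimate is 9.4 kcal/mol, the computed value 8.7 kcal/mol: 0.7 kcal/mol away, inside the coarser rule's margin of 2.0 kcal/mol. Worked with the class's median, 24.5 kcal/mol less 15.7 kcal/mol comes to 8.8 kcal/mol, 0.1 kcal/mol from the computed 8.7 kcal/mol, inside the class's margin of 0.8 kcal/mol; of the two the class's rule lands nearer. For steps of this kind the more reliable ωB97M-V/def2-TZVP puts the electronic reaction energy about 8 kcal/mol lower than B3LYP-D3(BJ)/def2-SVP does, which would make it about +16 kcal/mol for this step.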